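`C[N+:2](C)(C)[N-:8][C:6](=[O:4])[CH:5]1CCC1`

Which bond at N8 changes first in the step `C[N+:2](C)(C)[N-:8][C:6](=[O:4])[CH:5]1CCC1>>C[N:2](C)C.C1C[CH:5]([N:8]=[C:6]=[O:4])C1`? The step drawn here, read from left to right, is a Curtius-type rearrangement of an N-acyl aminimide, the carbon group passing from the acyl carbon to nitrogen as the tertiary amine leaves.

The reactant carries two formal charges on adjacent atoms: N2, with its three methyl groups, is positive, and N8 is negative. N8 is also bonded to the acyl carbon C6, which bears the carbonyl oxygen O4. The remaining substituent on the acyl carbon is a four-membered carbon ring. Its point of attachment is C5, a ring carbon with one hydrogen. Comparing the two sides of the drawing gives the list of changes: C5-N8 forms, C5-C6 breaks and N8-N2 breaks, while C6-N8 rises to a double bond. The tertiary amine `CN(C)C` departs as one product, and the intact ring ends up on nitrogen in the other, `O=C=NC1CCC1`.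

Two matters remain open. Does N8 part from N2 while C5 is still bonded to C6? Does an intermediate lie on the way, or does a single saddle point carry all three changes? The path has a single stage.

In the reactant, the two bonds that must break show a C5-C6 distance of 1.52 Å at the reactant end of the path and an N8-N2 distance of 1.47 Å. At the saddle point, which has a single imaginary frequency of 514i cm-1, the calculation finds C5-N8 at 2.03 Å and C5-C6 at 1.77 Å and N8-N2 at 2.26 Å at the transition state. The bond orders are of Wiberg's kind, in the IAO basis and the charges are IAO charges, at B3LYP-D3(BJ)/def2-SVP. Bond by bond, the saddle point has N8-N2 with a bond order of 0.21 at the transition state, C5-C6 with a bond order of 0.51 and C5-N8 with a bond order of 0.31. Around the acyl carbon the optimised structure shows C6-N8 with a bond order of 1.76 and C6-O4 with a bond order of 1.65.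

Measured on the way from reactant to product, N8-N2 has made 78% of its change in bond order. In the same terms, C5-C6 has made 47% of its change in bond order, and C5-N8 has made 30% of its change in bond order. As for the sequence, along the path N8-N2 changes before C5-N8, and along the path N8-N2 changes before C5-C6. Where does the structure lie between the two ends? The three forming and breaking bonds have made 52% of their change in bond order on average at the transition state, and this is a central transition state.

Which nitrogen takes up electron density as N8-N2 stretches? The calculation places 0.17 e on N2 at the reactant end of the path and -0.13 e on N2 at the transition state. For the other nitrogen, the computed values are -0.47 e on N8 at the reactant end of the path and -0.32 e on N8 at the transition state.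

How high is this saddle point, and where does the step end? The level is ωB97M-V/def2-TZVP//B3LYP-D3(BJ)/def2-SVP in the gas phase and the energies are given in electronic energy with zero-point energy, unless something else is named; a barrier is counted from the minimum at the reactant end of the path. The step has a barrier above the minimum at the reactant end of the path, in electronic energy with zero-point energy at ωB97M-V/def2-TZVP//B3LYP-D3(BJ)/def2-SVP in the gas phase that comes to 31.7 kcal/mol. It closes with a -25.3 kcal/mol reaction energy between the minima at the two ends of the path, in electronic energy with zero-point energy at ωB97M-V/def2-TZVP//B3LYP-D3(BJ)/def2-SVP in the gas phase.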